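In `CC[C:5](=[O:2])/[CH:1]=[C:7](/C)[O:9][C:4](=O)c1cccnc1>>CC/[C:5]([O:2][C:4](=O)c1cccnc1)=[CH:1]/[C:7](C)=[O:9]`, O2-C4 has to be made and O9-C4 has to be broken. The step drawn here, read from left to right, is a 1,5-shift of an acyl group between the two oxygens of an enol ester of a 1,3-dicarbonyl compound.

What does the reactant hold at these atoms? Its backbone is a chain of five atoms: O2, C5, C1, C7 and O9. O2 is a carbonyl oxygen, double-bonded to C5, and C5 also carries an ethyl group. C1 bears a single hydrogen, is single-bonded to C5 and is double-bonded to C7. C7 carries a methyl group and O9.

What does C4 carry? O9 is the ester oxygen, bonded to C7 and to C4. C4 is the carbonyl carbon of the ester. It bears its own doubly bonded oxygen, which carries no label, and a pyridine ring. The ring carbon joined to C4 is separated from the ring nitrogen by one ring carbon.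

Where do the ends of the chain stand as drawn? Across the double bond between C1 and C7, C5 and O9 stand on the same side, and the methyl group on C7 stands opposite C5.

What happens along the backbone? In the same step, C5-C1 rises to a double bond and C7-O9 rises to a double bond. O2-C5 drops to a single bond, and C1-C7 drops to a single bond.

What is new in the product `CC/[C:5](=[CH:1]/[C:7](C)=[O:9])[O:2][C:4](=O)c1cccnc1`? O2 is now the ester oxygen, bonded to C5 and C4, and O9 is a ketone oxygen on C7. The ethyl group on C5 stands opposite C7 across the new double bond.

The geometries come from B3LYP-D3(BJ)/def2-SVP; the barriers, electronic energies in the gas phase, count from the reactant at its lowest located minimum. At M06-2X/def2-TZVP this step's barrier is 18.7 kcal/mol, at ωB97M-V/def2-TZVP 16.2 kcal/mol: a move by -2.5 kcal/mol. Eight of ten of the 160 steps of its class computed alike show a move between -2.6 kcal/mol and -1.7 kcal/mol, with a median of -2.1 kcal/mol: this step lies inside that span. In eight of ten or more of these steps the class's median, added to the barrier at M06-2X/def2-TZVP, gave the barrier at ωB97M-V/def2-TZVP to within 0.5 kcal/mol: on a next step of the class computed alike allow for that much. Tried on this step: 16.6 kcal/mol expected, 16.2 kcal/mol found at ωB97M-V/def2-TZVP: off by 0.4 kcal/mol, inside the allowance.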